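A: On seeing the structures, the forecaster thought of a ring contraction that would swap one carbon-carbon bond for another. Here is the step: `C=[c:1]1o[cH:8][c:6](O)[c:7]1=C>>C=[C:1]1O[CH:8]1[C:6](O)=[C:7]=C`.

B: Let me read the drawing myself. The reactant `C=[c:1]1o[cH:8][c:6](O)[c:7]1=C` is a five-membered ring with one oxygen. C1-C7 breaks. C1-C8 forms. The product `C=[C:7]=[C:6](O)[CH:8]1O[C:1]1=C` holds a three-membered ring of C1, the oxygen and C8. What did the forecaster make of the two sides?

A: The forecaster reasoned that nothing in the reactant was unusually weak. It thought that the breaking bond was an ordinary single bond held in conjugation. The forecaster judged the product, with its small ring and its cumulated double bonds, to be costly, so it expected the product to lie well above the reactant.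

B: And what did that imply for the saddle point?

A: The forecaster concluded that the transition state should look like the product, that is, late. It expected the old bond to be largely gone there, and it expected the new bond to be approaching its final length. For the barrier, the forecaster argued that the hydroxyl group and the ring oxygen could help somewhat, yet it expected the cost of the product's features to be paid before the new bond was complete. A high barrier was its guess.

B: Then the geometry. Which atoms make up the reacting ring at the saddle point?

A: Four of them: C1, C7, C6 and C8. The calculation gives 1.62 Å for C1-C8 and 1.96 Å for C1-C7 at the transition state.

B: How far has each bond changed?

A: A word on definitions: charges are IAO charges and bond orders are Wiberg bond orders in the IAO basis, at B3LYP-D3(BJ)/def2-SVP on the data set's geometries. On the two bonds: C1-C8 has made 68% of its change in bond order at the transition state, and C1-C7 has made 57% of its change in bond order. On their mean: on average the two forming and breaking bonds stand at 63% of their change in bond order. The calculation also gives a synchronicity of 0.91 at the transition state.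

B: And the two bonds that only shift in order?

A: The calculation gives a C6-C7 bond order of 1.45 at the transition state and a C6-C8 bond order of 1.18.

B: Now the energies. What is the convention?

A: It is this: unless something else is named, an energy here is an electronic energy at B3LYP-D3/TZVP in the gas phase, and a barrier is counted from the reactant as the data set optimised it on its own. The energies are the RGD1 data set's own, at B3LYP-D3/TZVP; the set assigned the saddle point to this reaction with a trained classifier and reports no path followed from it at a DFT level; bond orders and charges are ours, at B3LYP-D3(BJ)/def2-SVP on the data set's geometries.

B: How high is the climb?

A: The calculation gives a barrier of 92.1 kcal/mol in electronic energy at B3LYP-D3/TZVP in the gas phase (above the reactant as the data set optimised it on its own).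

B: And where does the product stand?

A: The calculation gives a reaction energy of 45.8 kcal/mol in electronic energy at B3LYP-D3/TZVP in the gas phase (between the molecules of the two sides, each as the data set optimised it on its own). For the way back it gives a 46.3 kcal/mol reverse barrier in electronic energy at B3LYP-D3/TZVP in the gas phase (above the product as the data set optimised it on its own).

B: Take the guesses one at a time. The barrier?

A: On the barrier: the blind forecast of 47.0 kcal/mol for the barrier in electronic energy at B3LYP-D3/TZVP in the gas phase (above the reactant as the data set optimised it on its own) came out 45.1 kcal/mol too low.

B: The character of the transition state?

A: On its position: the blind forecast that the transition state would be late holds: this is a late transition state.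

B: The forming bond?

A: On its length: the blind forecast of 1.95 Å for C1-C8 at the transition state came out 0.33 Å too long.

B: And the breaking bond?

A: On its length: the forecast of 2.15 Å for C1-C7 came out 0.19 Å too long.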